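Let us begin with what the forecaster could see, and what it could not. It had the two structures, the bonds that change, the level, the medium and what was being asked. It had no number from the calculation: no energy, no length, no bond order. So we put on the board only what it had: `CCOc1cc[c:6]([N+:9]#[C-:5])cc1>>CCOc1cc[c:6]([C:5]#[N:9])cc1`.

The step drawn here, read from left to right, is a rearrangement of an isocyanide to a nitrile.

Let us read the drawing together. We have a ring of six carbons with an ethoxy group on one carbon and the isocyano group on the carbon opposite. Ring carbon C6 holds N9, N9 is triple-bonded to the terminal C5, and N9 and C5 carry formal charges of opposite sign. In the product, C6 holds C5, and C5 is triple-bonded to the now terminal N9. C6-C5 forms and C6-N9 breaks, with nothing added and nothing lost.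

The forecaster pictured the aryl group sliding along the triple bond through a bridged triangle, with C6 partly bonded to N9 and C5 at once. The forecaster reasoned that the main cost would be bending the linear carbon-nitrogen-carbon arrangement into that triangle. It argued that the para ethoxy group would feed electron density into the ring and the ipso position. The forecaster thought that C6 would then behave like a migrating nucleophile toward C5. It concluded that the barrier would sit slightly below that of the unsubstituted case. The forecaster expected C6-N9 to be stretched beyond a normal single bond at the transition state. It expected C6-C5 to be forming there but still long. The forecaster reasoned that a strongly exothermic step should have an early transition state, one resembling the reactant.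

Now we turn to the calculation. The saddle point carries a single imaginary frequency of 393i cm-1, and the path runs in one stage.

Take C6-N9, the bond that breaks. The optimised structures have C6-N9 at 1.38 Å at the reactant end of the path and C6-N9 at 1.81 Å at the transition state. The forecast of 1.80 Å for C6-N9 came out 0.01 Å too short, which counts as a hit.

Now C6-C5, the bond that forms. The product end of the path has C6-C5 at 1.43 Å at the product end of the path, and the saddle point has C6-C5 at 1.62 Å at the transition state. The forecast of 1.90 Å for C6-C5 came out 0.28 Å too long.

What does the motion across the saddle point look like? C6-N9 makes up 88% of the stretching of the two forming and breaking bonds in the imaginary mode, and C6-C5 makes up 12% of the stretching of the two forming and breaking bonds in the imaginary mode.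

For electrons we need a scale on the board: the charges are IAO charges and the bond orders are of Wiberg's kind, in the IAO basis, at B3LYP-D3(BJ)/def2-SVP. We take the three reacting atoms in turn, each at both points of the path. The ring carbon has a charge of 0.06 e on C6 at the reactant end of the path and a charge of 0.07 e on C6 at the transition state. The nitrogen has a charge of -0.10 e on N9 at the reactant end of the path and a charge of -0.17 e on N9 at the transition state. The terminal carbon has a charge of -0.09 e on C5 at the reactant end of the path and a charge of -0.08 e on C5 at the transition state.

How far have the bonds come at the saddle point? There we have a C6-C5 bond order of 0.72 and a C6-N9 bond order of 0.42. C6-C5 has made 65% of its change in bond order, and C6-N9 has made 62% of its change in bond order. The two forming and breaking bonds have made 63% of their change in bond order on average. The blind forecast that the transition state would be early does not hold: the transition state is late.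

That leaves the energy, and we fix our convention: unless something else is named, an energy here is an electronic energy with zero-point energy at ωB97M-V/def2-TZVP on geometries from B3LYP-D3(BJ)/def2-SVP in the gas phase, and a barrier is counted from the minimum at the reactant end of the path. Between the two ends, the calculation has a reaction energy in electronic energy with zero-point energy between the minima at the two ends of the path at ωB97M-V/def2-TZVP//B3LYP-D3(BJ)/def2-SVP in the gas phase that comes to -20.3 kcal/mol.

What does a surrounding medium do to the climb? Going from the gas phase to the SMD (solvation model based on density) continuum model of acetonitrile at B3LYP-D3(BJ)/def2-SVP, in electronic energy, moves the barrier, counted from the reactant at its lowest located minimum, by 0.7 kcal/mol, which counts as about the same. Going from the gas phase to the SMD (solvation model based on density) continuum model of toluene at B3LYP-D3(BJ)/def2-SVP, in electronic energy, moves the barrier, counted from the reactant at its lowest located minimum, by 0.3 kcal/mol, which counts as about the same.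

Now we come to the height of the climb itself, across five functionals. Keeping the structures of the saddle point and of the minima on both sides as B3LYP-D3(BJ)/def2-SVP gave them, the barrier in electronic energy with zero-point energy above the minimum at the reactant end of the path in the gas phase is 39.8 kcal/mol at B3LYP-D3(BJ)/def2-SVP, 36.3 kcal/mol at M06-2X/def2-TZVP, 39.0 kcal/mol at PBE0-D3(BJ)/def2-SVP, 36.9 kcal/mol at ωB97X-D/def2-TZVP and 35.2 kcal/mol at ωB97M-V/def2-TZVP. The blind forecast of 36.0 kcal/mol for the barrier in electronic energy with zero-point energy above the minimum at the reactant end of the path at ωB97M-V/def2-TZVP//B3LYP-D3(BJ)/def2-SVP in the gas phase came out 0.8 kcal/mol too high, which counts as a hit.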